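`N#Cc1ccc([CH:10]=[CH2:9])cc1.FC(F)(F)[C:3](=[O:4])[O:2][OH:5]>>N#Cc1ccc([C@H:10]2[CH2:9][O:5]2)cc1.FC(F)(F)[C:3]([OH:4])=[O:2]`

`c1ccc(C[CH:10]=[CH2:9])cc1.FC(F)(F)[C:3](=[O:4])[O:2][OH:5]>>c1ccc(C[C@H:10]2[CH2:9][O:5]2)cc1.FC(F)(F)[C:3]([OH:4])=[O:2]`

The two reactions shown share their class: either one, taken from left to right as drawn, is an epoxidation of an alkene by a peracid (the Prilezhaev reaction).

The same peracid stands on the left-hand side of the 4-cyanophenyl member and of the benzyl member, and the same trifluoroacetic acid stands on the right-hand side of each. Beside the peracid, the left-hand side has a terminal alkene, with C9 as its methylene end and C10 as the carbon that bears the group. Beside the acid, the right-hand side has an epoxide, which holds a three-membered ring of two carbons and one oxygen. C9-O5 and C10-O5 are new bonds, and they close that ring, while C9-C10 drops to a single bond. On the left, O5 sits between O2 and H5 in the peracid. The O5-O2 bond and the O5-H5 bond are gone on the right. H5-O4 is a new bond, C3-O4 drops to a single bond, and O2-C3 rises to a double bond.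

The one changed group sits on C10, an atom whose bonds change, on both sides of each reaction. In the 4-cyanophenyl member a ring carbon of the 4-cyanophenyl group is bonded directly to C10, and the cyano group stands further off, at the far end of that ring. In the benzyl member the methylene carbon of the benzyl group is bonded to C10, and the phenyl ring stands one carbon further off.

At neither level is a structure relaxed again: reactants and products stand as optimised at B3LYP-D3(BJ)/def2-SVP; the four reaction energies are electronic energies, computed for the gas phase; which member has the lower, that is the more negative, reaction energy is said only for differences above 1.0 kcal/mol; for both members the reaction energy is taken between the separate, relaxed molecules of the two sides, right-hand side less left-hand side.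

The reaction energies at B3LYP-D3(BJ)/def2-SVP are -49.4 kcal/mol (the 4-cyanophenyl member) and -52.1 kcal/mol (the benzyl member): the benzyl member is lower in reaction energy by 2.7 kcal/mol.

For the reaction energy at B3LYP-D3(BJ)/def2-TZVP the calculation returns -46.7 kcal/mol for the 4-cyanophenyl member and -49.0 kcal/mol for the benzyl member, so that the benzyl member lies 2.3 kcal/mol lower.

The benzyl member's reaction energy less the 4-cyanophenyl member's equals the energy of an exchange on paper, in which the benzyl member's reaction runs forwards and the 4-cyanophenyl member's backwards.

As the level changes, the 4-cyanophenyl member's reaction energy shifts by +2.7 kcal/mol, the benzyl member's by +3.1 kcal/mol: the difference goes from -2.7 kcal/mol to -2.3 kcal/mol, a change of 0.4 kcal/mol.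

For this class the count runs over 570 pairs, which draw on 412 reactions: this change of level shifts a reaction energy by 2.9 kcal/mol and the difference within a pair by 0.2 kcal/mol, median sizes; in eight pairs out of ten the difference changes by at most 0.5 kcal/mol; for the 314 pairs that can be ranked at B3LYP-D3(BJ)/def2-SVP, the ranking at B3LYP-D3(BJ)/def2-TZVP is the same in 302, reversed in none and too close to call in 12; this pair was itself counted.

If the pair is a new one of this class, carry the difference at B3LYP-D3(BJ)/def2-SVP over unchanged; eight times out of ten the difference at B3LYP-D3(BJ)/def2-TZVP lies within 0.5 kcal/mol of that; in 302 of the 314 ranked pairs the lower member stays the same; the 0.2 kcal/mol of a difference compares with 2.9 kcal/mol for a reaction energy on its own: at least double; the accuracy of either level is not what these counts test.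

The rule, applied to this pair, misses by 0.4 kcal/mol, within the 0.5 kcal/mol allowed; at B3LYP-D3(BJ)/def2-SVP as at B3LYP-D3(BJ)/def2-TZVP, the lower reaction energy belongs to the benzyl member.

How often such an estimate holds was counted on some computed cases of the class; for further cases it may hold less often.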